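`C[CH2:9][CH2:8][OH:10].O[NH:6][CH:3]=[O:1]`

A hydroxyl group sits on the reacting carbon C8 of one molecule and on the nitrogen N6 next to the reacting carbon C3 of the other, as drawn in `C[CH2:9][CH2:8][OH:10].O[NH:6][CH:3]=[O:1]>>[O:10]=[CH2:8].C[CH2:9][CH:3]([OH:1])[NH:6]O`. What changes in this step is this: a carbon-carbon bond forms, a hydrogen-oxygen bond forms, a carbon-carbon bond breaks, a hydrogen-oxygen bond breaks, a carbon-oxygen single bond becomes a double bond and a carbon-oxygen double bond becomes a single bond; the class of this step holds steps that start from two molecules, taken from a public data set and computed anew, that share one pattern of such changes with it. In the steps of one class the same bonds change and the same ones share an atom; the members have at most 10 non-hydrogen atoms. One molecule is a primary alcohol with a three-carbon chain: O10 bears H10 and is bonded to the methylene carbon C8, and C8 is bonded to the methylene carbon C9, which carries the terminal methyl group. The other is a formamide with a hydroxyl group on nitrogen: C3 bears one hydrogen, a double bond to O1 and a single bond to N6, and N6 bears one hydrogen beside its hydroxyl group. In the step, C8-C9 breaks and C9-C3 forms, which hands the ethyl group from C8 to C3. O10-H10 breaks and H10-O1 forms, which passes H10 from one oxygen to the other. C8-O10 rises to a double bond and C3-O1 drops to a single bond. At the saddle point six of the seven named atoms, C8, C9, C3, O1, H10 and O10, form a ring, and N6 lies outside it. The products are formaldehyde, from C8 and O10, and an adduct in which C3 now bears the ethyl group and a new hydroxyl group, O1 with the former H10. Electronic energies in the gas phase, barriers from the separated molecules; both levels on geometries from B3LYP-D3(BJ)/def2-SVP. The barrier of this step: 69.3 kcal/mol at B3LYP-D3(BJ)/def2-SVP; 79.0 kcal/mol at ωB97M-V/def2-TZVP; the move, +9.7 kcal/mol. For that change the class's median is +9.9 kcal/mol over 119 steps computed alike; eight of ten lie between +7.4 kcal/mol and +12.7 kcal/mol; this step lies inside that span. Take the barrier at B3LYP-D3(BJ)/def2-SVP of a next step computed alike and add the median of its class; the barrier at ωB97M-V/def2-TZVP should lie within 2.8 kcal/mol of that: eight of ten or more of the counted steps lay inside. This step itself: 69.3 kcal/mol at B3LYP-D3(BJ)/def2-SVP against 79.0 kcal/mol at ωB97M-V/def2-TZVP, 9.7 kcal/mol apart; with the median added 79.2 kcal/mol, 0.2 kcal/mol apart: within the allowance. This step belongs to the 119 steps counted.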